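What can be read off the drawings before any number is asked for? The diene `F[C:4]([CH:5]=[CH2:9])=[CH2:3]` carries a fluorine on C4, an inner carbon; its two methylene ends are C3, joined to C4, and C9, joined to the unsubstituted C5. The partner `O=C1CC[CH:2]=[C:1]1Br` is a five-membered ring with a ketone group. Its ring double bond runs between C1, which bears the bromine and is joined to the carbonyl carbon, and C2, which bears a hydrogen.

Where is the fork? In the para pairing C9-C1 and C3-C2 form, as in `F[C:4]([CH:5]=[CH2:9])=[CH2:3].O=C1CC[CH:2]=[C:1]1Br>>O=C1CC[C@H:2]2[CH2:3][C:4](F)=[CH:5][CH2:9][C@@:1]12Br`. In the meta pairing C9-C2 and C3-C1 form, giving `O=C1CC[C@H:2]2[CH2:9][CH:5]=[C:4](F)[CH2:3][C@@:1]12Br` on the endo side. Each pairing comes in an endo and an exo shape, which makes four paths, and in each the reacting atoms form a ring of six at the transition state. In the drawn products C5-C4 rises to a double bond, while C3-C4, C5-C9 and C1-C2 drop to single bonds.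

What would one say from the structures alone? The forecaster reasoned that the fluorine feeds electron density toward C3, and that the carbonyl group leaves C2 as the poor end of the ring double bond. It reasoned that the best pairing should therefore join C3 to C2 and C9 to C1. The meta pairing was expected to suffer from a mismatch and from bringing C3 onto the carbon that bears the bromine. The forecaster thought that both para paths would lie below both meta paths. Within each pairing the endo shape was expected to have the smaller barrier. The expected sequence was thus endo para, exo para, endo meta, exo meta.

An energy needs its convention: what follows is electronic energy at ωB97M-V/def2-TZVP on geometries from B3LYP-D3(BJ)/def2-SVP in the gas phase wherever nothing else is named, with each barrier counted from the separated molecules. Now the four barriers: the blind forecast that the barriers would rise in the order the endo para path, the exo para path, the endo meta path and the exo meta path does not hold: in rising order of the barrier in electronic energy above the separated molecules at ωB97M-V/def2-TZVP//B3LYP-D3(BJ)/def2-SVP in the gas phase: the endo para path, 19.6 kcal/mol; the endo meta path, 20.8 kcal/mol; the exo para path, 22.5 kcal/mol, and the exo meta path, 23.4 kcal/mol, about the same.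

How wide is the spread? Over the four paths the calculation finds a range of 3.8 kcal/mol between the lowest and the highest value of the barrier in electronic energy above the separated molecules at ωB97M-V/def2-TZVP//B3LYP-D3(BJ)/def2-SVP in the gas phase in the series. How does the endo para path stand against its exo twin? Here the barrier in electronic energy above the separated molecules at ωB97M-V/def2-TZVP//B3LYP-D3(BJ)/def2-SVP in the gas phase of the endo para path lies 2.9 kcal/mol below that of the exo para path.

Do the products tell the paths apart? The reaction energies come out in rising order of the reaction energy in electronic energy between the separate, relaxed molecules of the two sides at ωB97M-V/def2-TZVP//B3LYP-D3(BJ)/def2-SVP in the gas phase: the endo para path, -44.2 kcal/mol, and the exo para path, -44.2 kcal/mol, and the endo meta path, -44.0 kcal/mol, and the exo meta path, -44.0 kcal/mol, about the same.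

What do the transition states look like? A word on the measures: bond orders are Wiberg bond orders in the IAO basis and charges are IAO charges, at B3LYP-D3(BJ)/def2-SVP. As to position, the transition state is early in all four paths. Which new bond has come further in each? At the transition state of the endo para path, C9-C1 is less advanced than C3-C2, and at the transition state of the exo para path, C3-C2 is further along than C9-C1. In the meta pairing, at the transition state of the endo meta path, C9-C2 is further along than C3-C1, and C9-C2 is further along than C3-C1 at the transition state of the exo meta path. How evenly do the bonds change? The endo para path has a synchronicity of 0.61 at the transition state of the endo para path, the endo meta path a synchronicity of 0.65 at the transition state of the endo meta path. The exo para path has a synchronicity of 0.69 at the transition state of the exo para path, the exo meta path a synchronicity of 0.74 at the transition state of the exo meta path.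

What remains is the lowest pair. The barrier in electronic energy above the separated molecules at ωB97M-V/def2-TZVP//B3LYP-D3(BJ)/def2-SVP in the gas phase of the endo para path lies 1.2 kcal/mol below that of the endo meta path, and the endo para path is favoured over the endo meta path, of the paths computed.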